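I start from the drawn step: `[NH:5]=[CH2:1].C/C(N)=[N:9]\[C:8]#N>>C/C(N)=[N:9]/[CH2:1][NH:5][C:8]#N`. The forecaster thought of a four-center group transfer. It reasoned that the cyano group would pass from one nitrogen to the other.

Before I follow that thought, I read the drawing myself. Partner A is `[CH2:1]=[NH:5]`, which bears C1 and N5, and partner B is `C/C(N)=[N:9]\[C:8]#N`, which bears C8 and N9. Partner A is small. C1 is a methylene end, N5 carries one hydrogen, and a double bond joins them. In partner B, N9 is double-bonded to a carbon that carries a methyl group and an amino group. N9 also carries the cyano group through C8. Now the product side. N9 keeps its double bond to that carbon. N9 now carries C1. C1 carries N5, and N5 carries the cyano group. The cyano group keeps its triple bond in the drawing. I count the changes one by one. C1-N9 forms. N5-C8 forms. N9-C8 breaks. C1-N5 drops to a single bond. So two bonds form and one breaks. The reacting atoms C1, N5, C8 and N9 make a ring of four atoms at the transition state. That much is settled.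

Back to the forecaster. The forecaster argued that the amino group would push electron density into N9. It reasoned that N9 would add to C1 as the more nucleophilic nitrogen. The forecaster expected C1-N9 to lead and to be fairly well advanced at the saddle point. The forecaster pictured the cyano carbon shared symmetrically between the two nitrogens. N5-C8 should then be somewhat shorter than C1-N9. The forecaster concluded that the four-atom ring would be no normal pericyclic ring. It expected a barrier high enough to show that ring and still short of prohibitive. It also reasoned that the cyano group would be a good migrating group between heteroatoms. The transition state should be central.

Now I go to the calculation, one question at a time. The energy comes first. What follows is electronic energy at M06-2X/def2-TZVP on geometries from B3LYP-D3(BJ)/def2-SVP in the gas phase wherever nothing else is named, with each barrier counted from the separated molecules. Both partners must distort to reach the saddle point, so I begin with that cost. The 13.9 kcal/mol of electronic energy to distort partner A, the 22.2 kcal/mol of electronic energy to distort partner B and the electronic interaction energy of 9.1 kcal/mol between them add up to the barrier of 45.2 kcal/mol in electronic energy above the separated molecules at B3LYP-D3(BJ)/def2-SVP in the gas phase. Now the climb across the three methods. On the geometries optimised at B3LYP-D3(BJ)/def2-SVP, the saddle point's and those of the minima on both sides, the barrier in electronic energy above the separated molecules in the gas phase comes to 45.2 kcal/mol at B3LYP-D3(BJ)/def2-SVP, 48.6 kcal/mol at ωB97M-V/def2-TZVP and 49.0 kcal/mol at M06-2X/def2-TZVP. The blind forecast of 30.0 kcal/mol for the barrier in electronic energy above the separated molecules at M06-2X/def2-TZVP//B3LYP-D3(BJ)/def2-SVP in the gas phase lies 19.0 kcal/mol under the calculated value.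

Next I look at the saddle point itself. It has a single imaginary frequency of 516i cm-1. The path has a single stage. Which motions carry that mode? C1-N9 makes up 49% of the stretching of the three forming and breaking bonds in the imaginary mode, and N5-C8 makes up 49% of the stretching of the three forming and breaking bonds in the imaginary mode. N9-C8 makes up 2% of the stretching of the three forming and breaking bonds in the imaginary mode.

Now the lengths, one bond at a time. I take the bond from the methylene end to N9. As a yardstick I note a C1-N9 distance of 1.43 Å at the product end of the path. The optimised structure has a C1-N9 distance of 1.70 Å at the transition state. The forecast of 2.00 Å for C1-N9 is 0.30 Å longer than the calculated value.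

I move to the bond that carries the cyano group onto its new nitrogen. Again I note the yardstick, an N5-C8 distance of 1.34 Å at the product end of the path. Here I find an N5-C8 distance of 2.02 Å at the transition state. The forecast of 1.85 Å for N5-C8 is 0.17 Å shorter than the calculated value.

The breaking bond remains. It starts from an N9-C8 distance of 1.32 Å at the reactant end of the path and reaches an N9-C8 distance of 1.42 Å at the transition state. The forecast that the cyano carbon would be shared symmetrically does not hold: C8 is still much closer to N9 than to N5.

I turn to the electrons. Charges are IAO charges and bond orders are Wiberg bond orders in the IAO basis, at B3LYP-D3(BJ)/def2-SVP. Does charge pass between the molecules? Partner A has taken up 0.16 e of charge at the transition state. I check the atoms of the imine end. N5 carries -0.40 e on N5 at the reactant end of the path, and then -0.58 e on N5 at the transition state. C1 carries -0.10 e on C1 at the reactant end of the path, and then -0.01 e on C1 at the transition state. Next the frontier orbitals. The gap from the HOMO of partner A to the LUMO of partner B at B3LYP-D3(BJ)/def2-SVP, 6.6 eV, and the gap from the HOMO of partner B to the LUMO of partner A at B3LYP-D3(BJ)/def2-SVP, 6.4 eV, are about the same.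

One question is left: how far has each bond come? I take the bond orders of the three forming and breaking bonds. The transition state has a bond order of 0.64 for C1-N9 at the transition state, a bond order of 0.34 for N5-C8 and a bond order of 1.01 for N9-C8. The old double bond stands at a bond order of 1.30 for C1-N5. I put these on a scale from reactant to product. C1-N9 has made 60% of its change in bond order. N5-C8 has made 28% of its change in bond order. N9-C8 has made 21% of its change in bond order. I take the mean of the three. The three forming and breaking bonds have made 36% of their change in bond order on average. The calculation also gives a synchronicity of 0.67 at the transition state. The blind forecast that the transition state would be central does not hold: the saddle point is early.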